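At the reactant end of the path, before any bond has started to change, there is one neutral bicyclic molecule with eight ring atoms. The reaction as drawn is `CCS[C@H]1C[C@@H:1]2[CH:3]=[N:8][C@@:2]1(C)[N:4]=[N:9]2>>CCS[C@H]1C[CH:1]=[CH:3][N:8]=[C:2]1C.[N:9]#[N:4]`. As drawn, from left to right, this step is a retro-Diels-Alder loss of dinitrogen from the bicyclic adduct of an azine and an alkene.

Read from the left, the reactant has two bridgehead carbons, C1 and C2, and three bridges of two atoms each run between them. Each pair of bridges closes a six-membered ring, and the three rings share the bridgeheads. One bridge is the nitrogen pair N4 and N9, joined by a double bond, with N4 on C2 and N9 on C1. The second is C3 and N8, also joined by a double bond, with C3 on C1 and N8 on C2. The third consists of two saturated carbons: a methylene group on C1, and on C2 a ring carbon that bears an ethylthio group and one hydrogen.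

At the reacting atoms, C2 bears a methyl group and no hydrogen, whereas C1 and C3 bear one hydrogen each. N4, N9 and N8 bear neither hydrogen nor any other group. The ethylthio group stands on no reacting atom; the carbon that carries it is the neighbour of C2. C1 and C2 are drawn as stereocentres in the reactant, and so is the sulfur-bearing carbon.

Two bonds break as drawn: C2-N4 and N9-C1. The bridge of N4 and N9 departs as dinitrogen, and N4-N9 rises to a triple bond. What stays behind is a six-membered ring of five carbons and one nitrogen, made up of the other two bridges and the two bridgehead carbons. Within this ring, C3-N8 drops to a single bond, C2-N8 rises to a double bond, and C1-C3 rises to a double bond. The chain C1, C3, N8, C2 thus has a double bond at each end and a single bond in the middle. C2 keeps its methyl group and C1 its hydrogen, and neither is drawn as a stereocentre in the product. No hydrogen changes its atom. The sulfur-bearing carbon keeps its drawn configuration and its ethylthio group, and it is still the neighbour of C2.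

A bond's progress is the share made of its change in Wiberg bond order from end to end of the path; the energies, electronic, in the gas phase, at B3LYP-D3(BJ)/def2-SVP, count from the minimum at the reactant end of the path. 6.7 kcal/mol up to the saddle point, -35.3 kcal/mol from end to end of the path. At the saddle point C2-N4 measures 1.80 Å (bond order 0.57) and N9-C1 measures 1.83 Å (bond order 0.58). On the mean the two breaking bonds have come 38% of their way at the saddle point; the 376 steps of its class computed alike show a median of 39%, eight of ten between 36% and 42%: this step lies inside that span. Halved at the median of their reaction energies, -35.3 kcal/mol, these steps show a median of 38% at the saddle points of the more downhill half and of 39% in the other half: within a point of each other: in this class the two halves do not part; this step is of the more downhill half. Its class beside two others computed alike, in the order of their median reaction energies; each gives that median and the median of how far the bonds have come at the saddle points: this step's own class, 376 steps: -35.3 kcal/mol, 39%; 71 steps of the kind a 1,3-dipolar cycloaddition of a diazo compound to a carbonyl group: -10.6 kcal/mol, 42%; 78 steps of the kind a selenoxide syn elimination: -6.5 kcal/mol, 46%. A next step of this step's class has 3 points to allow for around the class's median: eight of ten or more of its steps keep within that.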